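At the reactant end of the path, before any bond has started to change, there are two separate molecules, each with a chain of three atoms joined by two double bonds. The whole step is drawn as `CC(C)(C)C=[C:9]=[O:2].O=[C:7]=[CH:8]Br>>CC(C)(C)/C=[C:9]1\[O:2][C:7](=O)[C@@H:8]1Br`.

The step drawn here, read from left to right, is a [2+2] cycloaddition of two ketenes to a 4-alkylidene beta-lactone (the diketene type).

What is the molecule that brings the tert-butyl group? It is `CC(C)(C)C=[C:9]=[O:2]`. Its chain starts at a carbon that bears the tert-butyl group and one hydrogen, runs on to C9 and ends at O2. C9 has a double bond to each of its two neighbours and carries no further group. O2 is a terminal oxygen with nothing else on it.

What is its partner? It is `O=[C:7]=[CH:8]Br`. Its chain starts at C8, runs on to C7 and ends at an oxygen that has no label. C8 bears a bromine and a hydrogen. C7 has a double bond to each of its two neighbours and, like C9, carries no further group.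

Which groups sit at the four reacting atoms, then? The bromine stands directly on C8, and so does the hydrogen. The tert-butyl group stands on no reacting atom: it sits one carbon away from C9. C7 has only its oxygen beside C8, and O2 has no substituent at all.

Which bonds change? Two bonds form. C8-C9 is a new bond between the carbon that bears the bromine and the middle carbon of the other chain. C7-O2 is a new bond between the middle carbon of the bromine-bearing chain and the terminal oxygen of the other chain. Nothing breaks as drawn. C8-C7 drops to a single bond, and C9-O2 drops to a single bond.

What stands at the product end? The product is `CC(C)(C)/C=[C:9]1\[O:2][C:7](=O)[C@@H:8]1Br`. Its ring has four members, three carbons and one oxygen. Going round it, one meets C9, O2, C7 and C8, and then C9 again. C9 keeps its double bond to the carbon with the tert-butyl group, now outside the ring. C7 keeps its double bond to the unlabelled oxygen. C8 keeps its bromine and its hydrogen, and it is drawn as a stereocentre.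

Counted from the complex of the two partners, the energies are electronic, at B3LYP-D3(BJ)/def2-SVP in the gas phase; how far a bond has come is measured by the share made of its change in Wiberg bond order from end to end of the path. The barrier comes to 22.8 kcal/mol, the reaction energy to -26.0 kcal/mol. The saddle point has C8-C9 at 1.81 Å (bond order 0.53) and C7-O2 at 2.44 Å (bond order 0.12).

At the saddle point the two forming bonds have come 32% of their way on the mean; its class, 251 steps computed alike, has a median of 33%, with eight of ten from 26% to 44%: this step lies inside that span. Up to a reaction energy of -30.8 kcal/mol, their median, these steps make up the more downhill half, with saddle points at a median of 28%; the other half at 39%: in this class the bonds have come less far at the saddle points of the more downhill steps; this step is of the less downhill half. Three classes, computed alike and ordered by their median reaction energies, each with that median and, behind it, the median of how far the bonds have come at its saddle points: a 1,3-dipolar cycloaddition of a nitrone to an alkyne, 223 steps: -43.3 kcal/mol, 31%; this step's class, 251 steps: -30.8 kcal/mol, 33%; a loss of carbon monoxide from a furan-2,3-dione to an alpha-oxoketene, 158 steps: +18.8 kcal/mol, 69%.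

Of every 100 steps of this step's class 97 have the bond in C8-C9's place further along at the saddle point, 0 the one in C7-O2's place, and in 3 the two are level or no call can be made; in this step C8-C9 is the further along. Within 11 points of the median of this step's class: there lie eight of ten or more of its steps, and so much a next step of the class has to allow for; less far the more downhill that next step is.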